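The forecaster pictured the step as a double hydrogen transfer around a six-membered ring of reacting atoms. It reasoned that one hydrogen would travel from carbon to carbon like a hydride. It reasoned that the other hydrogen would travel from oxygen to oxygen like a proton.

The drawn structures set the frame for that reasoning. The reactants are `C[CH:8](O)[OH:6]` and `N[CH:9]=[O:3]`, and partner A is `C[CH:8](O)[OH:6]`, which bears H8, H6, O6 and C8, and partner B is `N[CH:9]=[O:3]`, which bears O3 and C9. In the labelled form the step reads `N[CH:9]=[O:3].C[CH:8](O)[OH:6]>>N[CH2:9][OH:3].C[C:8](O)=[O:6]`. Four bonds to hydrogen are involved. H8-C8 breaks and C9-H8 forms, which carries H8 from one carbon to the other. H6-O6 breaks and O3-H6 forms, which carries H6 from one oxygen to the other. C8-O6 rises to a double bond, and C9-O3 drops to a single bond. The products are `C[C:8](=[O:6])O` and `N[CH2:9][OH:3]`. The six reacting atoms H8, C8, O6, H6, O3 and C9 close the ring.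

On the side that gives up the hydrogens, the forecaster reasoned that the second hydroxyl group and the methyl group on C8 would stabilise the positive character that develops there as H8 leaves. It expected the new carbonyl group of the acid to supply driving force. On the receiving side, the forecaster argued that the lone pair of the amino group would delocalise into the carbonyl group, so that C9 should accept a hydride poorly and O3 should be basic. It expected the basic oxygen to help the proton transfer. It expected the sluggish hydride acceptance to set the height of the barrier. The forecaster judged that the loss of this delocalisation in the product would cancel part of the driving force, so that the transition state should sit midway along the path. For H8 it expected a long contact to C9, with the hydrogen placed about evenly between the two carbons. For H6 it expected a shorter contact to O3, because the forecaster thought the motion between two oxygens would be the easier one.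

The geometry of the saddle point comes first. On the hydride side, the calculation gives an H8-C8 distance of 1.11 Å at the reactant end of the path and then an H8-C8 distance of 1.34 Å at the transition state. The new contact of the same hydrogen appears as a C9-H8 distance of 1.38 Å, against a C9-H8 distance of 1.11 Å at the product end of the path. On this length: the blind forecast of 1.38 Å for C9-H8 at the transition state came out exactly right, which counts as a hit. On the proton side, the calculation gives an H6-O6 distance of 0.97 Å at the reactant end of the path and an H6-O6 distance of 1.26 Å at the transition state. The new bond to the amide oxygen appears as an O3-H6 distance of 1.14 Å, against an O3-H6 distance of 0.97 Å at the product end of the path. On this length: the blind forecast of 1.15 Å for O3-H6 at the transition state came out 0.01 Å too long, which counts as a hit.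

The next question is how far the bonding has changed at that geometry. As a convention, bond orders are Wiberg bond orders in the IAO basis and charges are IAO charges, at B3LYP-D3(BJ)/def2-SVP. The two carbon-oxygen bonds of the ring appear in the calculation as C8-O6 with a bond order of 1.29 at the transition state and C9-O3 with a bond order of 1.24. For the bonds to hydrogen, the four forming and breaking bonds have made 52% of their change in bond order on average. As for the course of the path, the path has a single stage. On the place of the saddle point along the path: the blind forecast that the transition state would be central holds: this is a central transition state.

What remains is the height of the barrier. As a convention for the energies, unless something else is named, an energy here is an electronic energy at M06-2X/def2-TZVP on geometries from B3LYP-D3(BJ)/def2-SVP in the gas phase, and a barrier is counted from the complex of the two partners. Between its two ends the calculation gives a -0.1 kcal/mol reaction energy in electronic energy between the minima at the two ends of the path at M06-2X/def2-TZVP//B3LYP-D3(BJ)/def2-SVP in the gas phase. A split of the climb from the separated molecules into contributions of the two partners is available as well: the 57.3 kcal/mol of electronic energy to distort partner A, the 17.8 kcal/mol of electronic energy to distort partner B and the electronic interaction energy of -50.2 kcal/mol between them add up to the barrier of 24.9 kcal/mol in electronic energy above the separated molecules at B3LYP-D3(BJ)/def2-SVP in the gas phase. From the complex, the calculation gives a barrier in electronic energy above the complex of the two partners at M06-2X/def2-TZVP//B3LYP-D3(BJ)/def2-SVP in the gas phase that comes to 45.8 kcal/mol. On this height: the blind forecast of 34.0 kcal/mol for the barrier in electronic energy above the complex of the two partners at M06-2X/def2-TZVP//B3LYP-D3(BJ)/def2-SVP in the gas phase came out 11.8 kcal/mol too low.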